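I read a scheme like this one the way I read any other: what is attached to what, and what has moved from one side of the arrow to the other. Here is the step: `C[N:2](C)C.CC[C@@H](C)[CH2:8][Br:3]>>CC[C@@H](C)[CH2:8][N+:2](C)(C)C.[Br-:3]`. On the left, N2 is an amine nitrogen with three methyl groups on it and nothing else. C8 is a methylene carbon that holds Br3 and two hydrogens. Next to C8 stands a stereocentre, which bears a methyl group, an ethyl group and one hydrogen. The bonds at that stereocentre stay as they are, and the drawing keeps it the same on both sides. On the right, N2 carries four carbons and a formal positive charge, and Br3 stands alone with a formal negative charge. Two neutral molecules go in, and a cation and an anion come out.

The step drawn here, read from left to right, is a Menshutkin reaction (an amine with an alkyl halide).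

Two bonds change, and both sit at C8: N2-C8 forms and C8-Br3 breaks. The drawing stops there. It shows where the atoms start and finish, and it leaves open how much energy the change costs and where on the path the top of the climb comes.

For the energies that come next, what follows is electronic energy at B3LYP-D3(BJ)/ma-def2-SVP (with p functions on hydrogen) in a conductor-like polarizable continuum model of acetonitrile wherever nothing else is named, with each barrier counted from the complex of the two partners; the geometries were optimised in that medium too. For the bonds, by bond order is meant the Wiberg bond order in the IAO basis, by charge the IAO charge.

What are the distances from C8 to N2 and to Br3 partway up the climb? At 23% of the stretch of the path in which the bonds change the electronic energy at B3LYP-D3(BJ)/ma-def2-SVP (with p functions on hydrogen) in a conductor-like polarizable continuum model of acetonitrile is 7.5 kcal/mol above the complex of the two partners, with N2-C8 at 2.52 Å (bond order 0.12), C8-Br3 at 2.31 Å (0.69).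

Where on the path does the transition state lie? The transition state lies at 40% of the stretch of the path in which the bonds change.

How high is the climb to it? The calculation gives a barrier of 9.3 kcal/mol in electronic energy above the complex of the two partners at B3LYP-D3(BJ)/ma-def2-SVP (with p functions on hydrogen) in a conductor-like polarizable continuum model of acetonitrile. Beside it stands a barrier of 14.5 kcal/mol in electronic energy above the complex of the two partners at ωB97M-V/def2-TZVP//B3LYP-D3(BJ)/ma-def2-SVP (with p functions on hydrogen) in a conductor-like polarizable continuum model of acetonitrile.

How far have N2-C8 and C8-Br3 changed there, taken as a pair? The two forming and breaking bonds have made 38% of their change in bond order at the transition state, on average: by that measure (under 40% early, over 60% late) it is early; where it lies on the way, in per cent of the stretch, is another measure. Along the path the bonds change in one stage.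

Now back to N2, C8 and Br3, on the other side of the transition state. At 96% of the stretch of the path in which the bonds change the electronic energy at B3LYP-D3(BJ)/ma-def2-SVP (with p functions on hydrogen) in a conductor-like polarizable continuum model of acetonitrile is 11.8 kcal/mol below the complex of the two partners, with N2-C8 at 1.68 Å (bond order 0.83), C8-Br3 at 3.00 Å (0.04). At 96% of that stretch the path is not yet at its end: the energy there lies 15.2 kcal/mol above the minimum at the product end of the path. The step has a reaction energy in electronic energy between the minima at the two ends of the path at B3LYP-D3(BJ)/ma-def2-SVP (with p functions on hydrogen) in a conductor-like polarizable continuum model of acetonitrile that comes to -27.0 kcal/mol.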